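Which bonds have to be made and broken in `C[C:4]#[N+:8][CH2-:5].COC[C:7]#[N:6]>>COC[C:7]1=[N:6][CH2:5][N:8]=[C:4]1C`? The step drawn here, read from left to right, is a 1,3-dipolar cycloaddition of a nitrile ylide to a nitrile. New on the product side are two bonds, C4-C7 and C5-N6, and no bond is drawn as gone. The ylide is an open chain of three heavy atoms: C4 carries a methyl group and a triple bond to N8, N8 bears the formal plus charge, and C5 is a methylene end with the formal minus charge. The nitrile is methoxyacetonitrile: C7 carries a methoxymethyl group and a triple bond to N6, and N6 is a bare terminal nitrogen. The product is a neutral five-membered ring, running C4, C7, N6, C5, N8. In that ring C7-N6 is drawn as a double bond, C4 has a double bond to N8, and C5 is a methylene between the two nitrogens.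

All energies are electronic energies in the gas phase; both levels are run on one set of geometries, from B3LYP-D3(BJ)/def2-SVP; a reaction energy is the difference between the separate, relaxed molecules of the two sides. The reaction energy of this step is -64.9 kcal/mol at B3LYP-D3(BJ)/def2-SVP, -67.7 kcal/mol at ωB97M-V/def2-TZVP, a shift of -2.8 kcal/mol. For this class (39 counted steps), the shift has its median at -2.9 kcal/mol; -3.7 kcal/mol to -2.3 kcal/mol holds eight of ten; this step is among those counted and lies inside that span. On a further step of the class, the estimate of the reaction energy at ωB97M-V/def2-TZVP is the value at B3LYP-D3(BJ)/def2-SVP less 2.9 kcal/mol, usually to within 0.8 kcal/mol (how far the span above reaches from its median); the margin is on the shift between the two levels alone, not on how accurate either level is. Applied to this step, the rule turns -64.9 kcal/mol into -67.8 kcal/mol (less 2.9 kcal/mol), against -67.7 kcal/mol at ωB97M-V/def2-TZVP; the difference, 0.1 kcal/mol, is inside the margin.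

How often such an estimate holds was counted on some computed cases of the class; for further cases it may hold less often.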